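What can we say about this barrier before anything is computed for this molecule? Let us put the structures on the board and read them. The reactant is `C[C:1](C[C:6](N)=[O:3])([CH:7]=O)[NH2:9]`, and it goes over into `[H]/[N:9]=[C:1](\C)C[C:6](N)([OH:3])[CH:7]=O`. C1 carries the nitrogen N9, the formyl carbon C7, and a methylene link to the amide carbon C6. In the product C7 sits on C6, so the formyl group has moved from one carbon to the other. That means C1-C7 breaks and C6-C7 forms. The hydrogen H9 moves too: N9-H9 breaks and O3-H9 forms. Left on the two sides, C1-N9 rises to a double bond and C6-O3 drops to a single bond. Counting round the reacting atoms, the transition state holds them in a ring of six.

We have met this set of bond changes elsewhere. What do the members share? What makes these reactions one class: C6-C7 and O3-H9 form, C1-C7 and N9-H9 break, and C1-N9 and C6-O3 change their bond order; one reactant molecule; the RGD1 data set, computed anew at B3LYP-D3(BJ)/def2-SVP. Nothing else is shared by rule. The numbers of the class are counted over 47 of the reactions of this class from the RGD1 data set that we have computed anew, each with a path of our own that joins its two ends.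

We begin with geometry. How far does the hydrogen sit from its new oxygen at those saddle points? The class shows a median O3-H9 length of 1.57 Å at the transition states of the class, spanning from a 10th-percentile O3-H9 length of 1.07 Å to a 90th-percentile O3-H9 length of 1.73 Å. At the near end of the breaking bonds we find a 10th-percentile C1-C7 length of 2.14 Å and a 10th-percentile N9-H9 length of 1.05 Å.

What does the card then say for our own molecule, bond by bond? For the carbon shift, the class card's estimate of 1.99 Å for C6-C7 at the transition state, made without this reaction, came out 0.04 Å too long, and the class card's estimate of 2.39 Å for C1-C7 at the transition state, made without this reaction, came out 0.02 Å too long. For the hydrogen, the class card's estimate of 1.57 Å for O3-H9 at the transition state, made without this reaction, came out 0.03 Å too long, and the class card's estimate of 1.08 Å for N9-H9 at the transition state, made without this reaction, came out 0.01 Å too short. The optimised saddle point itself has 1.95 Å for C6-C7 and 1.54 Å for O3-H9 and 2.37 Å for C1-C7 and 1.09 Å for N9-H9 at the transition state.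

Which of the two events has come further there, the carbon shift or the hydrogen transfer? To speak of progress we need a measure: the bond orders are of Wiberg's kind, in the IAO basis, at B3LYP-D3(BJ)/def2-SVP. On the forming side, C6-C7 is further along than O3-H9 at the transition state, and on the breaking side, at the transition state, C1-C7 is further along than N9-H9. As for the hydrogen's two bonds, N9-H9 and O3-H9 are about equally far along at the transition state. Along the path as a whole, the saddle point is central.

Now we turn to the energies, and we fix the convention once: the level is ωB97M-V/def2-TZVP//B3LYP-D3(BJ)/def2-SVP in the gas phase and the energies are given in electronic energy, unless something else is named; a barrier is counted from the minimum at the reactant end of the path. How high do these reactions sit? Our anchor is a median barrier of the class of 69.4 kcal/mol in electronic energy above the minimum at the reactant end of the path. How far can such a number be trusted for a single molecule? The count over the same reactions yields a mean absolute error of 12.1 kcal/mol for the card's own estimate of the barrier in electronic energy (the median of the other members), each member left out in turn. For our case, the class card's estimate of 69.5 kcal/mol for the barrier in electronic energy above the minimum at the reactant end of the path at ωB97M-V/def2-TZVP//B3LYP-D3(BJ)/def2-SVP in the gas phase, made without this reaction, came out 1.2 kcal/mol too high. And what does the path look like from end to end? Between its two minima the calculation finds a reaction energy of 20.1 kcal/mol in electronic energy between the minima at the two ends of the path at ωB97M-V/def2-TZVP//B3LYP-D3(BJ)/def2-SVP in the gas phase. The climb to the saddle point of this molecule comes out as a 68.3 kcal/mol barrier in electronic energy above the minimum at the reactant end of the path at ωB97M-V/def2-TZVP//B3LYP-D3(BJ)/def2-SVP in the gas phase.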